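`[NH:7]=[CH2:4].C=N[CH:1]=O`

Bonds to make and break, by label: keep C4-H1, N7-C1 and C1-H1 in view as you read `[NH:7]=[CH2:4].C=N[CH:1]=O>>C=N[C:1](=O)[NH:7][CH3:4]`. The bonds that change in this step: a carbon-hydrogen bond forms, a carbon-nitrogen bond forms, a carbon-hydrogen bond breaks and a carbon-nitrogen double bond becomes a single bond; the members of its class, steps that start from two molecules, drawn from a public data set and recomputed here, share this pattern. For the class it counts which bonds change and which of them share an atom, nothing else in the molecules; no member has more than 9 non-hydrogen atoms.

What are the two molecules? One is an imine: C4 is a methylene carbon with two hydrogens, double-bonded to N7, and N7 carries one hydrogen. The other holds a formyl group on nitrogen: C1 bears a double-bonded oxygen and the hydrogen H1, and its third bond goes to a nitrogen that is double-bonded to a methylene carbon. Neither molecule has a ring or a formal charge as drawn. Now look at the reacting atoms. N7 and C4 are the two ends of one double bond, and C1 and H1 are the two ends of one single bond. What happens at C1? C1-H1 breaks, and N7-C1 forms in its place. Where does H1 end up? On C4: C4-H1 forms, and C4-N7 drops to a single bond. At the saddle point, C1, H1, C4 and N7 form a ring of four atoms. What is new in the product? C1 now bears the oxygen and two nitrogens, N7 bears C1, C4 and its one hydrogen, and C4 is a methyl carbon.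

Both barriers are electronic energies in the gas phase, counted from the separated molecules, on geometries from B3LYP-D3(BJ)/def2-SVP. 52.9 kcal/mol at B3LYP-D3(BJ)/def2-SVP, 56.8 kcal/mol at ωB97M-V/def2-TZVP: this step's barrier moves by +3.9 kcal/mol between the two. For that change the class's median is +4.4 kcal/mol over 32 steps computed alike; eight of ten lie between +3.1 kcal/mol and +6.6 kcal/mol; this step lies inside that span. For a next step computed alike expect the barrier at ωB97M-V/def2-TZVP within 2.2 kcal/mol of its barrier at B3LYP-D3(BJ)/def2-SVP plus the class's median: the sum lay that near in eight of ten or more of the steps counted. This step itself: 52.9 kcal/mol at B3LYP-D3(BJ)/def2-SVP against 56.8 kcal/mol at ωB97M-V/def2-TZVP, 3.9 kcal/mol apart; with the median added 57.3 kcal/mol, 0.5 kcal/mol apart: within the allowance. This step is one of the 32 steps counted.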